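`C[C:8]1([OH:7])C(O)C[CH:9]1N`

Student: In this ring opening, how do I follow what happens to the bonds from the cyclobutanol to the open ketone?

Tutor: Begin with the list of bonds. C9-H7 forms. O7-H7 breaks. C9-C8 breaks. C8-O7 rises to a double bond. Now look at where these atoms sit. The reactant is `C[C:8]1([OH:7])C(O)C[CH:9]1N`, a ring of four carbons. C8 carries a methyl group and the hydroxyl group made of O7 and H7. Its ring neighbour C9 carries the amino group. The product is `C[C:8](C(O)C[CH2:9]N)=[O:7]`, an open chain: C8 has become the carbon of a ketone, and C9 is now a methylene carbon that holds the former H7 and the amino group. The other hydroxyl group and the methylene group of the ring take no part in the list.

Trace the atoms that react: H7 is on O7, O7 is on C8, C8 is on C9, and H7 has to end on C9. At the transition state the reacting atoms form a ring of four atoms.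

That leaves questions which the drawing alone cannot settle. How high is the barrier? Where on the path does the transition state lie? Do the bonds change in one go or in separate stages? And at the top, which bonds have come further than the new bond to H7?

Two conventions, then we walk. For the words I use on bonding, the charges are IAO charges and the bond orders are of Wiberg's kind, in the IAO basis. For the heights, energies are given in electronic energy at B3LYP-D3(BJ)/def2-SVP in the gas phase, unless something else is named, and a barrier is counted from the minimum at the reactant end of the path.

Take a point on the reactant side and look at the hydroxyl hydrogen, at its distance to C9, and at the ring bond: at 26% of the stretch of the path in which the bonds change the electronic energy at B3LYP-D3(BJ)/def2-SVP in the gas phase is 58.1 kcal/mol above the minimum at the reactant end of the path, with C9-H7 at 1.77 Å (bond order 0.05), O7-H7 at 1.07 Å (0.63), C9-C8 at 2.02 Å (0.63).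

Next, the top itself. On its place, the transition state lies at 38% of the stretch of the path in which the bonds change. By another yardstick, judged by how far the bond changes have come, the transition state is central. The climb to it comes out as a 71.0 kcal/mol barrier in electronic energy above the minimum at the reactant end of the path at B3LYP-D3(BJ)/def2-SVP in the gas phase. Re-evaluating the energy on the same geometries yields a 74.4 kcal/mol barrier in electronic energy above the minimum at the reactant end of the path at ωB97M-V/def2-TZVP//B3LYP-D3(BJ)/def2-SVP in the gas phase.

How do the three bonds stand against each other there? For the hydrogen's old and new partner, O7-H7 is further along than C9-H7 at the transition state. For the ring bond, C9-C8 is further along than C9-H7 at the transition state.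

You also asked, in effect, about stages. The computed answer is that along the path the bonds change in one stage.

Finally go to the product side. Look again at the same three distances, now with H7 on carbon and the chain opening up: at 95% of the stretch of the path in which the bonds change the electronic energy at B3LYP-D3(BJ)/def2-SVP in the gas phase is 16.6 kcal/mol above the minimum at the reactant end of the path, with C9-H7 at 1.09 Å (bond order 0.82), O7-H7 at 2.04 Å (0.00), C9-C8 at 2.31 Å (0.05).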